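`c1ccc([C:6]#[N+:7][CH2-:5])cc1.FC(F)(F)[CH:1]=[CH2:3]>>FC(F)(F)[C@@H:1]1[C:6](c2ccccc2)=[N:7][CH2:5][CH2:3]1`

`c1ccc([C:6]#[N+:7][CH2-:5])cc1.N#CC[CH:1]=[CH2:3]>>N#CC[C@@H:1]1[C:6](c2ccccc2)=[N:7][CH2:5][CH2:3]1`

One class holds both reactions shown: taken from left to right as drawn, either one is a 1,3-dipolar cycloaddition of a nitrile ylide to an alkene.

Same in both: the left-hand side pairs one nitrile ylide with one alkene, and the right-hand side is a single molecule built around a five-membered ring. In the ylide, C6 carries the phenyl ring and is triple-bonded to N7, N7 is bonded to C5, and the formal charges sit on N7 (plus) and C5 (minus). In the alkene, C1 is double-bonded to the methylene end C3.

Two bonds form, the same two in both reactions: C6-C1 and C5-C3. They close the ring, which runs C1, C6, N7, C5, C3 and back to C1. C1-C3 drops to a single bond. The carbon-nitrogen triple bond of the ylide stands as a carbon-nitrogen double bond in the ring, and the formal charges are gone. No bond breaks outright.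

The one change from member to member is the group on C1. In the trifluoromethyl member, that group's carbon, with its three fluorines, is bonded straight to C1. In the cyanomethyl member, a methylene carbon is bonded to C1, with the cyano group one atom further off. On the left-hand side the group sits on an alkene carbon, on the right-hand side on the ring carbon between C6 and C3: on both sides it is on C1, an atom whose bonds change.

The level B3LYP-D3(BJ)/def2-SVP and the gas phase are common to the four reaction energies; neither kind of energy has structures of its own: structures and harmonic frequencies are those of B3LYP-D3(BJ)/def2-SVP; lower means further towards the negative; at 1.0 kcal/mol or less apart, two reaction energies are too close to call; for both members the reaction energy is taken between the separate, relaxed molecules of the two sides, right-hand side less left-hand side; in the free energies the temperature is 298.15 K and each molecule is an ideal gas at 1 atm; where two molecules become one, the free motion of two is traded for vibration in one, and the entropy so lost puts the reaction energy in free energy above the electronic one.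

The reaction energies in electronic energy are -75.1 kcal/mol (the trifluoromethyl member) and -72.7 kcal/mol (the cyanomethyl member): a difference of 2.4 kcal/mol, and the trifluoromethyl member lies lower.

The trifluoromethyl member has a reaction energy of -54.5 kcal/mol in free energy, the cyanomethyl member one of -52.7 kcal/mol; the difference comes to 1.8 kcal/mol, and the lower value belongs to the trifluoromethyl member.

Run the cyanomethyl member's reaction forwards and the trifluoromethyl member's backwards, on paper: the energy of that exchange is the cyanomethyl member's reaction energy less the trifluoromethyl member's.

The shifts from electronic energy to free energy are +20.6 kcal/mol (the trifluoromethyl member) and +20.0 kcal/mol (the cyanomethyl member); the difference reads +2.4 kcal/mol in electronic energy and +1.8 kcal/mol in free energy and so changes by 0.6 kcal/mol.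

For 149 pairs from 176 reactions of the class, 0.6 kcal/mol is the median size of a difference's change, 19.3 kcal/mol that of a reaction energy's shift; in eight pairs out of ten the change is 1.0 kcal/mol or less; for the 115 pairs that can be ranked in electronic energy, the ranking in free energy is the same in 103, reversed in none and too close to call in 12; that count includes this pair.

On a further pair from this class, estimate the difference in free energy by the one in electronic energy; eight times out of ten the two lie within 1.0 kcal/mol; of the 115 ranked pairs the ranking survives in 103; one reaction energy alone shifts by 19.3 kcal/mol in the median, at least double the 0.6 kcal/mol of a difference; agreement between the two settings is counted; the accuracy of the harmonic treatment is a separate matter.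

Carried over unchanged, this pair's difference would be off by 0.6 kcal/mol, within the 1.0 kcal/mol allowed; and the trifluoromethyl member keeps the lower reaction energy from electronic energy to free energy.

How often such an estimate holds was counted on some computed cases of the class; for further cases it may hold less often.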